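Look at the groups that sit on or next to the reacting atoms in this reaction: `CC[S@:1](=O)[O:9][CH2:7][C:8]#[C:2]c1c(F)c(F)c(F)c(F)c1F>>CC[S@:1](=O)(=[O:9])[C:2](c1c(F)c(F)c(F)c(F)c1F)=[C:8]=[CH2:7]`. As drawn, from left to right, this step is a [2,3] rearrangement of a propargyl sulfinate to an allenyl sulfone. What do you find on the left? You have a sulfur, S1, carrying an ethyl group and a doubly bonded oxygen, and its third neighbour is O9. O9 links S1 to C7, a methylene carbon. C7 is bonded to C8, and C8 is tied to C2 by a triple bond. What sits at the other end of that triple bond? C2 carries a pentafluorophenyl group, a six-membered carbon ring with a fluorine on each of its five free positions. You will notice that C8 bears no substituent of its own.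

Now, which bonds change? C2-S1 forms: this new bond joins the sulfur directly to the carbon that bears the fluorinated ring. C7-O9 breaks, and the methylene carbon has lost its oxygen. O9-S1 rises to a double bond, and S1 now bears two doubly bonded oxygens. C8-C7 rises to a double bond. C2-C8 is a triple bond in the reactant and a double bond in the product. What does C8 bear now? It stands between two double bonds, with the methylene C7 at one end and C2 at the other. And what do the reacting atoms form at the saddle point? They form a ring of five atoms: S1, O9, C7, C8 and C2.

Both barriers count from the reactant at its lowest located minimum, at B3LYP-D3(BJ)/def2-SVP, with geometries and harmonic frequencies of that level, as an ideal gas at 298.15 K and 1 atm; in this class one molecule passes through the saddle point. The Gibbs free energy of activation is the electronic barrier plus the changes in zero-point energy and thermal enthalpy, plus the entropy term, which is minus the temperature times the change in entropy. The electronic barrier of this step, 35.1 kcal/mol, becomes 36.0 kcal/mol in free energy: the correction amounts to +0.9 kcal/mol. The class is counted over 30 steps: their median correction is +1.6 kcal/mol, and four in five of them fall between 0.0 kcal/mol and +2.3 kcal/mol; the step told here lies inside that range. With only the electronic barrier of a further step in hand: add 1.6 kcal/mol, keep 1.6 kcal/mol as margin; at least four of five counted steps lay inside. The rule's answer for this step is 36.7 kcal/mol, the calculated barrier 36.0 kcal/mol; they part by 0.7 kcal/mol: inside the margin. A basis as small as def2-SVP describes oxidised sulfur poorly. This step's electronic barrier is better taken from ωB97M-V/def2-TZVP, which on the same geometries gives 27.3 kcal/mol.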